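Which groups sit on or next to the reacting atoms? The reaction as drawn is `COc1ccc([C:2]([O:8][CH2:6][CH:1]=[CH2:3])=[S:7])cc1>>COc1ccc([C:2](=[O:8])[S:7][CH2:3][CH:1]=[CH2:6])cc1`. The step drawn here, read from left to right, is a [3,3] rearrangement of an O-allylic thiono compound to the S-allylic thiolo compound, drawn as one step.

What does the reactant hold at these atoms? In `[CH2:3]=[CH:1][CH2:6][O:8][C:2](=[S:7])c1ccc(OC)cc1`, C2 carries a phenyl group with a methoxy group para to it, a double bond to S7 and a single bond to O8. O8 bears an allyl chain: C6 is a methylene carbon bonded to O8, C1 carries one hydrogen, and C3 is the methylene end of the carbon-carbon double bond.

What does the product hold there? In `[CH2:6]=[CH:1][CH2:3][S:7][C:2](=[O:8])c1ccc(OC)cc1`, C2 has a double bond to O8 and a single bond to S7. S7 bears the allyl chain through C3, and C6 is the methylene end.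

Which bonds change? S7-C3 forms and O8-C6 breaks. C2-O8 rises to a double bond, and S7-C2 drops to a single bond. In the chain, C6-C1 rises to a double bond and C1-C3 drops to a single bond.

Every barrier here is an electronic energy at B3LYP-D3(BJ)/def2-SVP; a solvent model enters by single points alone, on the geometries optimised in the gas phase; a barrier is counted from the reactant at its lowest located minimum. In the gas phase this step's barrier is 28.6 kcal/mol; in a conductor-like polarizable continuum model of toluene it is 27.4 kcal/mol; that makes a shift of -1.2 kcal/mol. With 367 steps of this class counted, the median of the shifts is -0.9 kcal/mol, and -1.3 kcal/mol to -0.3 kcal/mol is the span of eight in ten; this step, itself counted, lies within that span. If a further step of this class is in question, take 0.9 kcal/mol off its barrier in the gas phase to estimate the one in the conductor-like model of toluene, in most cases within 0.6 kcal/mol, the span's greatest distance from the median; the margin speaks of the shift alone and leaves open whether the continuum model is right; more than half of the median shift is margin here (0.6 kcal/mol of 0.9 kcal/mol): the direction carries to a further step, the size much less so. This step's barrier by the rule is 28.6 kcal/mol less 0.9 kcal/mol, which is 27.7 kcal/mol, while the conductor-like model of toluene gives 27.4 kcal/mol, a distance of 0.3 kcal/mol, inside the margin; with nothing taken off the gap would be 1.2 kcal/mol.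

How often such an estimate holds was counted on some computed cases of the class; for further cases it may hold less often.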